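Which bonds have to be made and broken in `COC(=O)[C:8]1=[C:2](c2cccc(F)c2)[C@@H:6]2O[C@H:7]1[CH:1]=[CH:5]2>>COC(=O)[c:8]1[c:2](-c2cccc(F)c2)[cH:6]o[cH:7]1.[CH:5]#[CH:1]`? As drawn, from left to right, this step is a retro-Diels-Alder loss of an alkyne from a 7-oxanorbornadiene to a furan. Nothing new is made between atoms that stand apart in the reactant; two bonds break, C6-C5 and C7-C1. Every other change is a change of bond order between atoms already joined.

What is the reactant? Two bridgehead carbons, C6 and C7, each carry one hydrogen and are linked by three bridges. One bridge is a single oxygen atom, bonded to both. The second is the pair C5 and C1, joined by a double bond, with C5 on C6 and C1 on C7. The third is the pair C2 and C8, also joined by a double bond, with C2 on C6 and C8 on C7. The carbons make a six-membered ring, and the oxygen bridge divides it into two five-membered rings, each holding the oxygen.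

What sits at the reacting atoms? C1 and C5 each bear one hydrogen and no other group. C2 carries a phenyl ring with fluorine meta to its point of attachment, and C8 carries the methyl ester group through its carbonyl carbon. C6 stands beside the aryl-bearing C2 and C7 beside the ester-bearing C8, so the two bridgeheads differ as drawn.

Which bonds change order? C1-C5 rises to a triple bond. Its two carbons, each with its hydrogen, make up the acetylene. C6-C2 rises to a double bond, C8-C7 rises to a double bond, and C2-C8 drops to a single bond.

What is new in the larger product? The oxygen now stands in a furan ring, with the aryl group and the ester group on neighbouring ring carbons and a hydrogen on each carbon bonded to oxygen. The reactant has its stereocentres at the two bridgeheads; the furan has none.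

Both barriers count from the reactant at its lowest located minimum, at B3LYP-D3(BJ)/def2-SVP, with geometries and harmonic frequencies of that level, as an ideal gas at 298.15 K and 1 atm; in this class one molecule passes through the saddle point. A Gibbs free energy of activation adds to the electronic barrier the changes in zero-point energy, thermal enthalpy and, times minus the temperature, entropy. 40.1 kcal/mol in electronic energy, 35.5 kcal/mol in free energy: a correction of -4.6 kcal/mol. The entropy term alone comes to -1.8 kcal/mol: a single molecule keeps its translation and nearly all its rotation on the way to the saddle point. In the 196 reactions counted for this class the median correction is -3.8 kcal/mol, four in five from -4.4 kcal/mol to -3.0 kcal/mol; here it lies under that range. Taking 3.8 kcal/mol off the electronic barrier of each of these reactions gave the one in free energy to within 0.8 kcal/mol in at least four cases in five: the margin to keep. For this reaction the median correction gives 36.3 kcal/mol, the computed barrier 35.5 kcal/mol: a gap of 0.8 kcal/mol, inside the margin; the margin is the longer of that range's two sides from the median, so a reaction beyond the end nearer the median can still lie inside it.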